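`C[N:9]=[N+:1]=[N-:8].FC(F)(F)OC[C:7]#[CH:2]`

What stays the same in both reactions is the partner `[CH:2]#[C:7]COC(F)(F)F`. Its triple bond runs between C2, which carries the hydrogen, and C7, which carries the side chain with the trifluoromethyl group. The azide skeleton stays too: three nitrogens in a row, N9, N1 and N8. I write out the methyl case: `C[N:9]=[N+:1]=[N-:8].FC(F)(F)OC[C:7]#[CH:2]>>C[n:9]1[n:1][n:8][c:7](COC(F)(F)F)[cH:2]1`. Two bonds form, N9-C2 and N8-C7. The product `Cn1cc(COC(F)(F)F)nn1` carries a ring of five atoms.

Now the one change. The group on N9 is methyl in one member. In the other it is 3-fluorophenyl, as in `[N-:8]=[N+:1]=[N:9]c1cccc(F)c1`. N9 gains a bond in this step. So the change sits directly on an atom that gains a bond. N8, the other nitrogen that gains a bond, lies at the far end of the azide.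

That leaves me with four questions. What happens to the barrier? Does the change touch only N9-C2, or does it reach N8-C7? What charge sits on N8? Where does the step end?

I settle the barrier now. What follows is electronic energy at ωB97M-V/def2-TZVP on geometries from B3LYP-D3(BJ)/def2-SVP in the gas phase, with each barrier counted from the separated molecules, wherever nothing else is named. The methyl member has a 17.1 kcal/mol barrier in electronic energy above the separated molecules at ωB97M-V/def2-TZVP//B3LYP-D3(BJ)/def2-SVP in the gas phase for the methyl member. The 3-fluorophenyl member has an 18.1 kcal/mol barrier in electronic energy above the separated molecules at ωB97M-V/def2-TZVP//B3LYP-D3(BJ)/def2-SVP in the gas phase for the 3-fluorophenyl member. Side by side, the barrier in electronic energy above the separated molecules at ωB97M-V/def2-TZVP//B3LYP-D3(BJ)/def2-SVP in the gas phase of the 3-fluorophenyl member lies 1.1 kcal/mol above that of the methyl member.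

Next I go to the transition states. By bond order is meant the Wiberg bond order in the IAO basis, by charge the IAO charge, at B3LYP-D3(BJ)/def2-SVP. I begin with N9-C2, the bond on the atom that carries the group. N9-C2 at the transition state of the methyl member, 2.15 Å, is shorter than that bond at the transition state of the 3-fluorophenyl member, 2.19 Å. Then I take N8-C7, at the other end of the azide. N8-C7 at the transition state of the 3-fluorophenyl member, 2.17 Å, is shorter than that bond at the transition state of the methyl member, 2.24 Å.

So both new bonds need a look inside each member. In the methyl member, N8-C7 at the transition state of the methyl member, 2.24 Å, is longer than N9-C2, 2.15 Å. In the calculation, N9-C2 and N8-C7 are about equally far along at the transition state of the methyl member. Now the 3-fluorophenyl member: N9-C2 at the transition state of the 3-fluorophenyl member, 2.19 Å, and N8-C7, 2.17 Å, are about the same. Its progress reads like this: at the transition state of the 3-fluorophenyl member, N8-C7 and N9-C2 are about equally far along. Where do these saddle points stand on the path? The transition state is early in both members.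

Charges come next, and I start with N8. The charge on N8 at the transition state of the methyl member, -0.18 e, is more negative than that at the transition state of the 3-fluorophenyl member, -0.15 e. For the other reacting atoms I have one statement: the two members are about the same in the charge on N9, the charge on C2 and the charge on C7, all at the transition state.

That leaves the end of the step. For the 3-fluorophenyl member, the ring product is `Fc1cccc(-n2cc(COC(F)(F)F)nn2)c1`. Setting the two ends beside each other, the reaction energy in electronic energy between the separate, relaxed molecules of the two sides at ωB97M-V/def2-TZVP//B3LYP-D3(BJ)/def2-SVP in the gas phase for the methyl member, -78.0 kcal/mol, is lower than that for the 3-fluorophenyl member, -74.3 kcal/mol.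

I take one more look at the two barriers. The barrier in electronic energy above the separated molecules at B3LYP-D3(BJ)/def2-SVP in the gas phase for the methyl member, 11.5 kcal/mol, and that for the 3-fluorophenyl member, 12.3 kcal/mol, are about the same.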